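The bonds to be made in `C[C:6]#[N+:8][CH2-:5].C[C:1]#[C:3]c1cc(F)cc(F)c1>>C[C:6]1=[N:8][CH2:5][C:1](C)=[C:3]1c1cc(F)cc(F)c1` are C6-C3, from the methyl-bearing carbon of a three-atom chain to the aryl-bearing alkyne carbon, and C5-C1, from the methylene end of that chain to the methyl-bearing alkyne carbon; no bond is drawn as breaking. The first molecule is that chain: C6 carries a methyl group and is triple-bonded to N8, which bears a formal positive charge and is singly bonded to C5, a methylene carbon with a formal negative charge. The second molecule is an alkyne in which C1 carries a methyl group and C3 carries a phenyl ring; this ring bears two fluorine atoms, both meta to the position joined to C3. As the two new bonds form, C3-C1 drops to a double bond, and the carbon-nitrogen triple bond of the first molecule is drawn as a double bond in the product. The product holds a new five-membered ring with one nitrogen atom in it. N8 and C5 carry no formal charge there.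

Of this reaction's class 30 reactions are computed by us and summarised on a card (the numbers of one class's reactions, counted together); each is, as drawn, a 1,3-dipolar cycloaddition of a nitrile ylide to an alkyne; without exception they pair a nitrile ylide with a disubstituted alkyne. A barrier counts from the complex of the two partners; all energies are electronic, at ωB97M-V/def2-TZVP//B3LYP-D3(BJ)/def2-SVP in the gas phase. With 13.1 kcal/mol as their median, eight of ten of the card's barriers fall between 10.8 kcal/mol and 16.2 kcal/mol. The card's test on itself: each member is left out in turn and given the median of the others; the mean absolute error is 1.7 kcal/mol, and 70% of the estimates lie within two kcal/mol. Left out in its turn, this reaction is given 13.2 kcal/mol. The calculation on this reaction itself puts the barrier at 12.7 kcal/mol. This barrier lies inside the span in which eight of ten of the card's barriers lie. At 0.5 kcal/mol too high, the estimate's miss is smaller than the card's mean error of 1.7 kcal/mol. At the saddle point, eight of ten of the card's reactions show C6-C3 at 2.33 Å to 2.51 Å; estimate 2.45 Å, calculation 2.49 Å; eight of ten of the card's reactions show C5-C1 at 2.42 Å to 2.63 Å; estimate 2.54 Å, calculation 2.46 Å. In the calculation the two forming bonds are equally long to within 0.03 Å; the estimate makes C5-C1 the longer.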